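`C1CC1[C:2]#[N+:7][O-:4].C[C:1]#[C:8]C`

I start with the ring of five reacting atoms. C2, N7 and O4 come from one molecule. C1 and C8 come from the other. I write the reaction down at once: `C1CC1[C:2]#[N+:7][O-:4].C[C:1]#[C:8]C>>C[c:1]1[c:2](C2CC2)[n:7][o:4][c:8]1C`. As drawn, from left to right, this step is a 1,3-dipolar cycloaddition of a nitrile oxide to an alkyne.

I read the left side now. In `[O-:4][N+:7]#[C:2]C1CC1` a three-membered carbon ring stands on C2. C2 is joined to N7 by a triple bond. N7 carries the positive formal charge. O4 carries the negative one. In `C[C:1]#[C:8]C` C1 and C8 share a triple bond, and each of them bears a methyl group.

Now the right side. In `C[c:8]1[o:4][n:7][c:2](C2CC2)[c:1]1C` the atoms are linked in a five-membered ring, in the sequence C1, C2, N7, O4, C8 and back to C1. The methyl groups stay on C1 and C8. The three-membered carbon ring stays on C2. So I count two new bonds: C2-C1 forms and O4-C8 forms. C2-N7, N7-O4 and C1-C8 all stand in the new ring, between the same atoms as on the left. That settles the drawing. I turn to the calculation and fix its terms.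

The level is B3LYP-D3(BJ)/def2-SVP in the gas phase, the energies are given in electronic energy and a barrier is counted from the complex of the two partners, unless something else is named. Bond orders are Wiberg bond orders in the IAO basis and charges are IAO charges.

I take the two pairs of atoms that must meet. I watch C2 and C1, then O4 and C8. In the calculation, 2% into the stretch of the path in which the bonds change, the electronic energy at B3LYP-D3(BJ)/def2-SVP in the gas phase stands at 13.8 kcal/mol above the complex of the two partners; C2-C1 is 2.53 Å long (bond order 0.07), O4-C8 is 2.56 Å long (0.06).

Where does the transition state lie? On the computed path, the transition state is reached at 23% of the stretch of the path in which the bonds change.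

How high does it stand? The calculation gives a barrier of 18.5 kcal/mol above the complex of the two partners, in electronic energy at B3LYP-D3(BJ)/def2-SVP in the gas phase. Right beside it stands a barrier of 20.8 kcal/mol above the complex of the two partners, in electronic energy at ωB97M-V/def2-TZVP//B3LYP-D3(BJ)/def2-SVP in the gas phase.

How far have the bond changes come at that saddle point? Judged by how far the bond changes have come at the transition state, 19% on average (under 40% early, over 60% late), the transition state is early; the per cent of the stretch says where it lies on the way, which is another measure.

I note the shape of the path as well. The path runs in one stage.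

How far apart do C2 and C1 stand beyond the saddle point, and O4 and C8? On the computed path, 73% into the stretch of the path in which the bonds change, the electronic energy at B3LYP-D3(BJ)/def2-SVP in the gas phase stands at 26.5 kcal/mol below the complex of the two partners; C2-C1 is 1.61 Å long (bond order 0.99), O4-C8 is 1.83 Å long (0.76).

The point at 73% of that stretch is not the path's end: its energy stands 47.2 kcal/mol above the minimum at the product end of the path. The step has a reaction energy that comes to -73.7 kcal/mol between the minima at the two ends of the path, in electronic energy at B3LYP-D3(BJ)/def2-SVP in the gas phase.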